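`CCC(=O)[C:5](/[CH:9]=[N:7]/C)=[CH:3]/[O:8][SiH:2](C)C`

Which bonds change in this step, and what separates its two sides?

Start with the groups on the reacting atoms. Si2 carries a hydrogen and two methyl groups and is bonded to O8 on the reactant side, while N7 carries a methyl group and has no bond to silicon there. The whole reaction, with its labels, is `CCC(=O)[C:5](/[CH:9]=[N:7]/C)=[CH:3]/[O:8][SiH:2](C)C>>CCC(=O)/[C:5](=[CH:9]/[N:7](C)[SiH:2](C)C)[CH:3]=[O:8]`. The step drawn here, read from left to right, is a 1,5-shift of a silyl group from oxygen to nitrogen.

Each side is a single molecule. The reactant is a silyl enol ether and an imine in one: C3 is joined to O8 by a single bond and to C5 by a double bond, and C9, bonded to C5, is joined to N7 by a double bond. C5 also bears a propanoyl group. Counted along the chain, O8, C3, C5, C9 and N7 are five atoms, with O8 and N7 at its ends. The product is an aldehyde at C3 and an enamine whose nitrogen, N7, bears the silyl group. N7-Si2 is the new bond on the product side, and O8-Si2 is gone. C3-O8 rises to a double bond. N7-C9 drops to a single bond. C5-C3 drops to a single bond, and the carbon-carbon double bond of the product lies between C5 and C9.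

Both reaction energies are differences between the reactant and the product, each at its lowest located minimum, product side less reactant side; a single level serves throughout, B3LYP-D3(BJ)/def2-SVP in the gas phase, for geometries and harmonic frequencies too; the class is one in which one molecule becomes another. This step has an electronic reaction energy of -2.8 kcal/mol; with zero-point energy it stands at -2.1 kcal/mol: a correction of +0.7 kcal/mol. Every vibration keeps some energy even at absolute zero, its zero-point energy; no molecule is gained or lost here, so the correction reflects stiffer or softer vibrations, not more or fewer of them. Class aside, over 14,077 computed steps in which one molecule becomes another, none larger than 26 non-hydrogen atoms, the middle one of the corrections is 0.0 kcal/mol; four in five stay between -0.9 kcal/mol and +1.8 kcal/mol; where no class is known, nothing is added to the electronic reaction energy; keep a margin of 1.8 kcal/mol. The 66 steps counted for this class have their median correction at +0.7 kcal/mol, and four in five of the corrections lie between +0.3 kcal/mol and +1.0 kcal/mol; this step's own correction lies inside that range. To estimate the reaction energy with zero-point energy of a further step of this class, add 0.7 kcal/mol to its electronic reaction energy and allow 0.4 kcal/mol, as far as that range reaches from the median; a margin here is on the correction alone, not on the reaction energy's own accuracy. On this step the coarser rule adds nothing: -2.8 kcal/mol against -2.1 kcal/mol computed, 0.7 kcal/mol apart, inside the coarser rule's margin of 1.8 kcal/mol. The class's rule on this step: -2.8 kcal/mol plus 0.7 kcal/mol gives -2.1 kcal/mol, which is the computed value to the tenth; the nearer estimate is the class's.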